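`[CH2:8]=[N+:2]=[N-:9].C/[CH:6]=[CH:7]/Sc1ccccc1`

Let me set out the bonds. C8-C7 forms. N9-C6 forms. Those are the two new bonds, and nothing is marked as breaking.

Now the molecules. One partner is `[CH2:8]=[N+:2]=[N-:9]`: a methylene carbon C8, a central nitrogen N2 with a formal positive charge, a terminal nitrogen N9 with a formal negative charge. The other is `C/[CH:6]=[CH:7]/Sc1ccccc1`: an alkene in which C6 carries a methyl group and C7 carries the sulfur that links to the phenyl ring. The product is `C[C@H:6]1[N:9]=[N:2][CH2:8][C@@H:7]1Sc1ccccc1`. I trace its ring: C6, N9, N2, C8, C7, and back to C6. Five members, so both ends of the three-atom unit have been tied to the two alkene carbons.

What else changes as drawn? C8-N2 drops to a single bond. C7-C6 drops to a single bond. The charges on the two nitrogens are gone in the product. The methyl group and the sulfur stay where they were, on C6 and C7.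

In the calculation the reacting atoms form a ring of five atoms at the transition state. That leaves me with questions. Does the path run through an intermediate? Where on the path does the transition state lie? Which of the two new bonds has come further there? How high is the barrier?

I settle the conventions, then I walk. On energies: unless something else is named, an energy here is an electronic energy at B3LYP-D3(BJ)/def2-SVP in the gas phase, and a barrier is counted from the complex of the two partners. On bonds: by bond order is meant the Wiberg bond order in the IAO basis.

The shape of the path comes next, and the calculation finds that the path has a single stage.

I start near the reactant end and look at the two gaps, carbon to carbon and nitrogen to carbon. The computed path shows that at 27% of the stretch of the path in which the bonds change the electronic energy at B3LYP-D3(BJ)/def2-SVP in the gas phase is 16.4 kcal/mol above the complex of the two partners, with C8-C7 at 2.42 Å (bond order 0.18), N9-C6 at 2.38 Å (0.17).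

Next I look for the top. Where is it? The transition state lies at 41% of the stretch of the path in which the bonds change. By the measure of bond change, judged by how far the bond changes have come, the transition state is early. And the two new bonds against each other? At the transition state, C8-C7 and N9-C6 are about equally far along.

Now the height. The top of this path stands as a barrier of 18.7 kcal/mol in electronic energy above the complex of the two partners at B3LYP-D3(BJ)/def2-SVP in the gas phase. A single-point energy on the same geometries yields a barrier of 20.3 kcal/mol in electronic energy above the complex of the two partners at ωB97M-V/def2-TZVP//B3LYP-D3(BJ)/def2-SVP in the gas phase.

Past the top I ask when each new bond reaches its midpoint. For the carbon-carbon bond, C8-C7 reaches half of its change at 50% of the stretch of the path in which the bonds change. For the nitrogen-carbon bond, N9-C6 reaches half of its change at 55% of that stretch.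

Last, the product end. I look again at the same two distances and at the energy against my zero: at 96% of the stretch of the path in which the bonds change the electronic energy at B3LYP-D3(BJ)/def2-SVP in the gas phase is 17.8 kcal/mol below the complex of the two partners, with C8-C7 at 1.60 Å (bond order 0.96), N9-C6 at 1.67 Å (0.87).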